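`C1CC1[C:3]#[N+:2][O-:9].COB(OC)[C:4]#[CH:7]>>COB(OC)[c:4]1[o:9][n:2][c:3](C2CC2)[cH:7]1`

`C1CC1[C:3]#[N+:2][O-:9].CO[C:4]#[CH:7]>>CO[c:4]1[o:9][n:2][c:3](C2CC2)[cH:7]1`

As drawn, from left to right, either reaction is a 1,3-dipolar cycloaddition of a nitrile oxide to an alkyne.

Same in both: the nitrile oxide `[O-:9][N+:2]#[C:3]C1CC1`, with a cyclopropyl group on C3, C3 triple-bonded to N2, and O9 on N2. The formal positive charge is on N2 and the negative charge on O9. Each partner is a terminal alkyne, with C4 triple-bonded to C7 and the hydrogen on C7. The dimethoxyboryl member uses `C#CB(OC)OC`, the methoxy member `C#COC`.

The bond changes are shared: C3-C7 forms and O9-C4 forms. C3-N2 and C7-C4 are drawn triple on the left and as ring bonds on the right. N2-O9 links the same two atoms on both sides, and no link between atoms is drawn as cut.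

The one change is the group on C4: dimethoxyboryl, attached through boron, or methoxy, attached through oxygen. It sits directly on a reacting atom, the one that gains the bond to O9.

Each product is an isoxazole, a five-membered ring with its oxygen and nitrogen adjacent. The dimethoxyboryl member gives `COB(OC)[c:4]1[cH:7][c:3](C2CC2)[n:2][o:9]1`, the methoxy member `CO[c:4]1[cH:7][c:3](C2CC2)[n:2][o:9]1`. The ring runs O9, N2, C3, C7, C4: cyclopropyl stays on C3, C7 keeps its hydrogen, and the varied group stays on C4, next to O9.

The two barriers have the same kind of zero: the separated molecules; which barrier is the lower is said only for gaps over 1.0 kcal/mol; the level B3LYP-D3(BJ)/def2-SVP and the gas phase apply to every barrier here; both kinds of energy are computed on one set of geometries, optimised at B3LYP-D3(BJ)/def2-SVP, with the harmonic frequencies from there; a zero-point-corrected energy holds the electronic energy and the zero-point energy of the harmonic vibrations.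

In electronic energy, the dimethoxyboryl member has a barrier of 5.4 kcal/mol and the methoxy member one of 7.8 kcal/mol; the gap is 2.4 kcal/mol, and the lower barrier is the dimethoxyboryl member's.

The barriers in the zero-point-corrected energy are 6.0 kcal/mol for the dimethoxyboryl member and 8.2 kcal/mol for the methoxy member: the two lie 2.2 kcal/mol apart, and the dimethoxyboryl member has the lower barrier.

Between electronic energy and the zero-point-corrected energy the two barriers move by +0.6 kcal/mol (the dimethoxyboryl member) and +0.4 kcal/mol (the methoxy member); the gap, the methoxy member's barrier less the dimethoxyboryl member's, goes from +2.4 kcal/mol to +2.2 kcal/mol: a move of 0.2 kcal/mol.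

Among 101 counted pairs that 82 reactions of the class form, by size, the median move is 0.6 kcal/mol for a barrier and 0.2 kcal/mol for a gap, and eight gaps of ten move by 0.4 kcal/mol or less; where the gap is called in electronic energy, in 51 pairs, the order holds in the zero-point-corrected energy in 49, turns in none and is too close to call in 2; the count takes in this pair too.

If a further pair of this class is in question, what the gap is in electronic energy serves as the estimate in the zero-point-corrected energy, and eight of ten stay within 0.4 kcal/mol of that; against a gap's 0.2 kcal/mol, a barrier's own median move is 0.6 kcal/mol: twice as much or more; these numbers are on the change of the kind of energy alone, not on how true the harmonic treatment is.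

This pair's own move of the gap, 0.2 kcal/mol, lies within the 0.4 kcal/mol that covers eight cases of ten; the order of the two holds, with the dimethoxyboryl member the lower in electronic energy as in the zero-point-corrected energy.

How often such an estimate holds was counted on some computed cases of the class; for further cases it may hold less often.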